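Which bonds change in the step `[N-:9]=[N+:3]=[O:1].CC(=O)O[C:6]1=[CH:8]CCCC1>>CC(=O)O[C@:6]12CCCC[C@H:8]1[N:9]=[N:3][O:1]2`, what is its barrier at two levels of theory, and where does that barrier stand in its class?

O1-C6 and N9-C8 have to be made. No bond has to be broken outright, while C6-C8 drops to a single bond and O1-N3 drops to a single bond. As drawn, from left to right, this step is a 1,3-dipolar cycloaddition of nitrous oxide to an alkene. Nitrous oxide, `[N-:9]=[N+:3]=[O:1]`, is a chain of three atoms, N9, N3 and O1, drawn with a negative formal charge on the terminal N9 and a positive formal charge on the central N3. The alkene, `CC(=O)O[C:6]1=[CH:8]CCCC1`, is cyclohexenyl acetate: a six-membered carbocycle whose double bond joins C6 and C8. C6 bears the acetate oxygen and C8 bears one hydrogen; the other four ring atoms are methylene groups. The product, `CC(=O)O[C@:6]12CCCC[C@H:8]1[N:9]=[N:3][O:1]2`, holds a new five-membered ring of C6, C8, N9, N3 and O1, fused to the carbocycle along C6-C8, with N9 and N3 joined by a double bond and the formal charges gone. C6 now bears two oxygens and two ring carbons, and C8 bears N9 and one hydrogen.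

Gas phase, electronic energies, barriers from the separated molecules; the geometries come from B3LYP-D3(BJ)/def2-SVP. From M06-2X/def2-TZVP to ωB97M-V/def2-TZVP this step's barrier goes from 33.3 kcal/mol to 30.5 kcal/mol: by -2.8 kcal/mol. Its class, 79 steps computed alike, has a median of -3.1 kcal/mol for that change, with eight of ten from -3.5 kcal/mol to -2.7 kcal/mol: this step lies inside that span. Take the barrier at M06-2X/def2-TZVP of a next step computed alike and add the median of its class; the barrier at ωB97M-V/def2-TZVP should lie within 0.4 kcal/mol of that: of the steps counted, eight of ten or more bear that out. With nothing added this step's barriers at M06-2X/def2-TZVP and at ωB97M-V/def2-TZVP lie 2.8 kcal/mol apart; the class's median added gives a sum of 30.2 kcal/mol, 0.3 kcal/mol away: within the allowance. The 79 steps counted include this step.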